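Student: If a paper quotes a barrier for this cycloaddition, how far does that number depend on the level at which it was obtained?

Tutor: Let us begin with the two molecules as drawn. In `Br[C:9]#[N+:8][O-:2]` the carbon C9 carries a bromine atom and is triply bonded to N8, which bears a formal positive charge; O2, attached to N8, bears the formal negative charge. In `C[C:1]1=[CH:3]C1` the double bond C3-C1 lies inside a three-membered ring. C1 carries a methyl group, C3 carries a hydrogen, and both are joined to the ring's methylene carbon.

The product is `C[C@:1]12C[C@H:3]1[C:9](Br)=[N:8][O:2]2`. Two bonds form: C9-C3 is a new bond, and O2-C1 is a new bond as well. C9-N8 drops to a double bond, and C3-C1 drops to a single bond. The three-membered ring stays intact and shares its C3-C1 edge with the newly made ring, so the methyl group ends up on a carbon common to both rings, next to O2, while the bromine stays on C9. At the saddle point the reacting atoms C9, N8, O2, C1 and C3 form a ring of five atoms.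

The saddle point and the minima on both sides were optimised at B3LYP-D3(BJ)/def2-SVP; the other levels are single points on those structures. What is open, then? How high is the barrier at the level of the geometries? What do the other levels give for it? And which way, and by how much, is each set off against the first?

A convention before any energy: unless something else is named, an energy here is an electronic energy at B3LYP-D3(BJ)/def2-SVP in the gas phase, and a barrier is counted from the separated molecules.

Now the barriers, one level after another: keeping the structures of the saddle point and of the minima on both sides as B3LYP-D3(BJ)/def2-SVP gave them, the barrier in electronic energy above the separated molecules in the gas phase is 3.4 kcal/mol at B3LYP-D3(BJ)/def2-SVP, 7.4 kcal/mol at ωB97X-D/def2-SVP and 9.4 kcal/mol at ωB97X-D/def2-TZVP.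

The reaction energies get their own paragraph. At the level of the geometries the calculation gives a -75.4 kcal/mol reaction energy in electronic energy between the separate, relaxed molecules of the two sides at B3LYP-D3(BJ)/def2-SVP in the gas phase. Next comes a -81.5 kcal/mol reaction energy in electronic energy between the separate, relaxed molecules of the two sides at ωB97X-D/def2-SVP//B3LYP-D3(BJ)/def2-SVP in the gas phase. With the other basis set the result is a -78.1 kcal/mol reaction energy in electronic energy between the separate, relaxed molecules of the two sides at ωB97X-D/def2-TZVP//B3LYP-D3(BJ)/def2-SVP in the gas phase.

That leaves the shifts of the barrier, in the same order of levels. Set against B3LYP-D3(BJ)/def2-SVP, ωB97X-D/def2-SVP//B3LYP-D3(BJ)/def2-SVP raises the barrier, counted from the separated molecules, by 4.0 kcal/mol, both in electronic energy in the gas phase. Set against B3LYP-D3(BJ)/def2-SVP, ωB97X-D/def2-TZVP//B3LYP-D3(BJ)/def2-SVP raises the barrier, counted from the separated molecules, by 6.0 kcal/mol, both in electronic energy in the gas phase.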